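`CC(=O)OCC[C:5]1(F)[N:7]=[N:4]1>>CC(=O)OCC[C:5]F.[N:7]#[N:4]`

`N#CC[C:5]1([F:8])[N:7]=[N:4]1>>N#CC[C:5][F:8].[N:7]#[N:4]`

The pair shown is made of two reactions of a single class: each time, from left to right as drawn, a loss of dinitrogen from a diazirine to a carbene.

The acetoxymethyl member and the cyano member share one reacting core. On the left-hand side of each stands a single molecule, a three-membered diazirine ring whose carbon carries a fluorine atom and a methylene group. That ring carbon is C5; its two ring neighbours are N4 and N7, joined to each other by a double bond. On the right-hand side of each stand two molecules: dinitrogen, made of N4 and N7, and a carbene in which C5 has no bond to nitrogen. Bonds C5-N7 and C5-N4 are gone, and the ring with them. N7-N4, drawn double on the left-hand side, is drawn triple on the right-hand side; that third bond between N7 and N4 is the one bond the right-hand side has and the left-hand side has not. The one changed group is the substituent on the methylene carbon: an acetoxymethyl group in the acetoxymethyl member, a cyano group in the cyano member. On each side of both reactions that group sits on the methylene carbon next to C5, and neither C5 nor a nitrogen atom bears it.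

The reaction energies compared are electronic ones, for the gas phase; reactants and products keep the structures optimised at B3LYP-D3(BJ)/def2-SVP, at whichever level their energy is computed; both reaction energies are defined alike: the difference between the separate, relaxed molecules of the two sides, with the left-hand side subtracted; which member has the lower, that is the more negative, reaction energy is said only for differences above 1.0 kcal/mol. Taken at B3LYP-D3(BJ)/def2-SVP, the reaction energy is 14.9 kcal/mol in the acetoxymethyl member's case and 12.1 kcal/mol in the cyano member's; the difference comes to 2.8 kcal/mol, and the lower value belongs to the cyano member. The reaction energies at ωB97M-V/def2-TZVP are 8.0 kcal/mol (the acetoxymethyl member) and 5.9 kcal/mol (the cyano member); the cyano member's reaction energy is the lower of the two, by 2.1 kcal/mol. Subtracting the acetoxymethyl member's reaction energy from the cyano member's gives the energy of a formal exchange: the cyano member's reaction forwards, the acetoxymethyl member's backwards. Between B3LYP-D3(BJ)/def2-SVP and ωB97M-V/def2-TZVP the shifts in reaction energy are -6.9 kcal/mol for the acetoxymethyl member, -6.2 kcal/mol for the cyano member; that takes the difference from -2.8 kcal/mol to -2.1 kcal/mol: a change of 0.7 kcal/mol. For 102 counted pairs from 78 reactions of the class, the median sizes are 6.2 kcal/mol for the shift of a reaction energy and 0.4 kcal/mol for the change of a difference; in eight pairs out of ten the change stays at 0.9 kcal/mol or less; a lower member is named at B3LYP-D3(BJ)/def2-SVP in 64 pairs; at ωB97M-V/def2-TZVP that member stays lower in 55, gives way in none, and the call is too close in 9; the pairs counted for the class include this pair. If a further pair from the class is to be judged, carry the difference at B3LYP-D3(BJ)/def2-SVP over unchanged; eight times out of ten the difference at ωB97M-V/def2-TZVP lies within 0.9 kcal/mol of that; in 55 of the 64 ranked pairs the lower member stays the same; one reaction energy alone shifts by 6.2 kcal/mol in the median, at least double the 0.4 kcal/mol of a difference; whether either level is right in itself, these counts do not say. This pair: a change of 0.7 kcal/mol in the difference, within the 0.9 kcal/mol that covers eight pairs in ten; at B3LYP-D3(BJ)/def2-SVP as at ωB97M-V/def2-TZVP, the lower reaction energy belongs to the cyano member.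

How often such an estimate holds was counted on some computed cases of the class; for further cases it may hold less often.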